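`CC(=O)[N-:4]/[N+:7](C)=[N:2]/C.CC(=O)[C:1]#[CH:3]`

The ring in which the bonds change has five atoms at the saddle point, N2, C3, C1, N4 and N7, and the reaction as drawn is `CC(=O)[N-:4]/[N+:7](C)=[N:2]/C.CC(=O)[C:1]#[CH:3]>>CC(=O)[N:4]1[N:7](C)[N:2](C)[CH:3]=[C:1]1C(C)=O`.

Start with the nitrogen chain, `C/[N:2]=[N+:7](\C)[N-:4]C(C)=O`. N4 carries the acetyl group and the formal negative charge. N7 stands in the middle of the chain, carries a methyl group and the formal positive charge, and is joined to N2 by a drawn double bond. N2 carries the other methyl group. The two ends of the chain are therefore N4 and N2, with N7 between them.

The other partner is `[CH:3]#[C:1]C(C)=O`. Its triple bond joins C1, which carries an acetyl group, to C3, the terminal carbon with its hydrogen.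

Now pair up the ends, going by the labels. The methyl-bearing end N2 meets the terminal carbon C3, and the acetyl-bearing end N4 meets C1, the carbon with the acetyl group. So N2-C3 forms and N4-C1 forms: two new bonds, and they close the chain and the alkyne into one ring. As drawn, N2-N7 drops to a single bond and C3-C1 drops to a double bond. N7-N4 is drawn single on both sides.

Reading the product, `CC(=O)[C:1]1=[CH:3][N:2](C)[N:7](C)[N:4]1C(C)=O`: a five-membered ring of three nitrogens in a row and two carbons, with no formal charges left. The two acetyl groups stand on neighbouring ring atoms, N4 and C1. N7 and N2 each carry a methyl group. C3 still has its hydrogen, and no hydrogen moves anywhere in the step. Nothing leaves either: every atom of both partners ends up in the product.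

So how high is the barrier to this ring, and how far does it shift from one setting to another?

Energies are electronic, at B3LYP-D3(BJ)/def2-SVP; the barrier is counted from the complex of the two partners; each number in a solvent rests on single points at the gas-phase geometries and is set against the gas phase; 0.5 kcal/mol or less counts as about the same.

In the calculation this step has a barrier of 13.6 kcal/mol in the gas phase.

Acetonitrile lowers the barrier by 0.7 kcal/mol in the conductor-like model and lowers it by 0.8 kcal/mol in SMD.

Toluene lowers the barrier by 0.3 kcal/mol in the conductor-like model and lowers it by 0.6 kcal/mol in SMD: the first counts as about the same as in the gas phase.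

Acetonitrile and toluene leave the barrier about where the other does, 0.4 kcal/mol apart, both in the conductor-like model.

By charge is meant the IAO charge.

The labelled atoms are N2, N7 and N4 of the nitrogen chain and C1 and C3 of the triple bond, and at them N2-C3 and N4-C1 form, N2-N7 drops to a single bond and C3-C1 drops to a double bond.

The labelled atoms bear 0.23 e less charge, whatever its sign, at the transition state than at the reactant end of the path.

Take 100 steps computed alike whose labelled atoms bear over 0.10 e less charge, signs aside, at the transition state: acetonitrile in the conductor-like model lowers the barrier in 31 of them, leaves it about the same in 36 and raises it in 33; this step is among the 31 with the lower barrier; in SMD acetonitrile lowers this step's barrier.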